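`C[CH-:7]/[NH+:3]=[CH:2]/O.C[CH3:8]`

The forecaster thought of an insertion the moment it saw these two structures. The negatively charged C7 should attack C8, and H8 should pass from C8 to the iminium carbon C2. Partner A is `C[CH-:7]/[NH+:3]=[CH:2]/O`, which bears C2, N3 and C7, and partner B is `C[CH3:8]`, which bears C8 and H8. Now look at what must change as drawn. C7-C8 forms, C2-H8 forms and C8-H8 breaks. N3 stays bonded to both C7 and C2, the hydroxyl group stays on C2, and the product is a neutral amine.

How high should the climb be? To the forecaster, partner B had no activating group and a strong, nonpolar carbon-hydrogen bond. Stretching that bond until C7 and C2 both had a hold on the reacting atoms should be costly. That cost should dominate the guess for the barrier.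

And where should the hydrogen sit at the saddle point? The forecaster reasoned that two bonds made against one broken would make the step strongly exothermic. It expected a transition state that was not very late. It reasoned that the hydrogen transfer would need to be well under way for C7 to commit to C8. The forecaster pictured H8 near the midpoint between C8 and C2. C8-H8 should be clearly stretched, and C2-H8 should still be somewhat the longer of the two. The forecaster judged the transition state to be central.

Turn now to the calculation, and keep your eye on the hydrogen in transit. The path runs in one stage. Take the bond that breaks. You begin with C8-H8 measuring 1.10 Å at the reactant end of the path, and next comes C8-H8 measuring 1.46 Å at the transition state. The forecast of 1.40 Å for C8-H8 came out 0.06 Å too short, which counts as a hit.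

Now for the bond that forms to the same hydrogen. Here you have C2-H8 measuring 1.35 Å, and then C2-H8 measuring 1.11 Å at the product end of the path. The blind forecast of 1.45 Å for C2-H8 at the transition state came out 0.10 Å too long, which counts as a hit. Side by side, C2-H8 at the transition state, 1.35 Å, is shorter than C8-H8, 1.46 Å. The guess that C2-H8 would still be the longer of the two does not hold.

And the new carbon-carbon bond? You find C7-C8 measuring 2.64 Å at the transition state, and then C7-C8 measuring 1.55 Å at the product end of the path.

Lengths alone leave one question open: how far has each bond come? The bond orders are of Wiberg's kind, in the IAO basis and the charges are IAO charges, at B3LYP-D3(BJ)/def2-SVP. The optimised saddle point carries a C7-C8 bond order of 0.32 at the transition state, a C2-H8 bond order of 0.51 and a C8-H8 bond order of 0.43. Set each of those against its own two ends. C7-C8 stands at 33% of its change in bond order, and C2-H8 stands at 55% of its change in bond order. C8-H8 stands at 54% of its change in bond order. Another figure for the same question is a synchronicity of 0.85 at the transition state. On average the three forming and breaking bonds stand at 48% of their change in bond order at the transition state. The blind forecast that the transition state would be central holds: the saddle point is central.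

Has charge moved between the molecules by this stage? Partner A has given up 0.10 e of charge at the transition state, and partner B has taken up 0.10 e of charge at the transition state. Now look at single atoms, each at two points. For C7 you start with a charge of -0.20 e on C7 at the reactant end of the path, and then comes a charge of -0.07 e on C7 at the transition state. For C2 you start with a charge of -0.06 e on C2 at the reactant end of the path, and then comes a charge of 0.02 e on C2 at the transition state.

That leaves the energy, the question you have been waiting for. Unless something else is named, an energy here is an electronic energy at ωB97M-V/def2-TZVP on geometries from B3LYP-D3(BJ)/def2-SVP in the gas phase, and a barrier is counted from the separated molecules. Begin with the price of bending each molecule into the form it has at the saddle point. The electronic distortion energy of partner A at B3LYP-D3(BJ)/def2-SVP in the gas phase, 24.7 kcal/mol, is smaller than that of partner B, 35.8 kcal/mol. The two bent molecules then meet, and the calculation finds an electronic interaction energy of -28.0 kcal/mol between the two distorted partners at the transition state at B3LYP-D3(BJ)/def2-SVP in the gas phase.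

So how high is the climb? With the saddle point and the minima on both sides kept as optimised at B3LYP-D3(BJ)/def2-SVP, the barrier in electronic energy above the separated molecules in the gas phase comes to 32.5 kcal/mol at B3LYP-D3(BJ)/def2-SVP, 36.0 kcal/mol at M06-2X/def2-TZVP and 34.8 kcal/mol at ωB97M-V/def2-TZVP. The blind forecast of 38.0 kcal/mol for the barrier in electronic energy above the separated molecules at ωB97M-V/def2-TZVP//B3LYP-D3(BJ)/def2-SVP in the gas phase came out 3.2 kcal/mol too high.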